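Notes to self on one step: two hydrogens move from an alcohol onto a nitrogen-nitrogen double bond.

The forecaster thought of a concerted double hydrogen shift as soon as it saw the two structures. Partner A is `C=C(C)[CH2:7][OH:3]`, which bears H7, O3, H3 and C7, and partner B is `[H]/[N:8]=[N:1]\C`, which bears N1 and N8. Reading the drawing: C7 carries O3, H7, a second hydrogen and the alkene carbon, and O3 carries H3. N1 carries the methyl group, N8 carries a hydrogen of its own, and a double bond joins them. Two bonds must form, N1-H7 and N8-H3, and two must break, H7-C7 and H3-O3. C7-O3 rises to a double bond, and N1-N8 drops to a single bond. What is left at the end is `C=C(C)[CH:7]=[O:3]` and `C[NH:1][NH2:8]`. The reacting atoms N1, H7, C7, O3, H3 and N8 form a ring of six atoms at the transition state.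

The forecaster reasoned that the two hydrogens would travel differently. H7 was expected to go to N1 with hydride-like character, since C7 would become carbonyl-like and the nitrogen-nitrogen pi bond would act as the electron sink. The forecaster argued that this side had to break a strong carbon-hydrogen bond and should be the most demanding part of the motion. H7-C7 should therefore be strongly stretched at the transition state. H3 should go to N8 as a proton. The forecaster assumed that such a transfer from oxygen to nitrogen would be easy and would trail at the transition state. H3-O3 should then be less stretched than H7-C7. The forecaster also expected energy to be released overall, because reducing the nitrogen-nitrogen double bond should give back more than dehydrogenating the alcohol would cost. From the type of six-centre transfer the forecaster guessed a barrier height. The forecaster concluded that a mildly exothermic and fairly synchronous reaction would put the transition state at the centre of the path.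

Now the calculation. What does the path look like? The path has a single stage.

Take the breaking bonds one at a time. How far does H7-C7 stretch? The path starts from an H7-C7 distance of 1.11 Å at the reactant end of the path and comes to an H7-C7 distance of 1.29 Å at the transition state. The forecast of 1.35 Å for H7-C7 is 0.06 Å longer than the calculated value and counts as a hit.

And H3-O3? Here the path starts from an H3-O3 distance of 0.97 Å at the reactant end of the path and comes to an H3-O3 distance of 1.24 Å at the transition state. The forecast of 1.15 Å for H3-O3 is 0.09 Å shorter than the calculated value and counts as a hit. Still, the guess that the proton transfer would trail does not hold: H3-O3 stretches more than H7-C7, not less.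

Next the receiving side. N1-H7 at the transition state, 1.38 Å, is longer than N8-H3, 1.22 Å. The two finish with an N1-H7 distance of 1.02 Å at the product end of the path and an N8-H3 distance of 1.02 Å.

Distances are one view of the ring, bond orders another. Bond orders are Wiberg bond orders in the IAO basis and charges are IAO charges, at B3LYP-D3(BJ)/def2-SVP. The H7 transfer has H7-C7 with a bond order of 0.52 at the transition state beside N1-H7 with a bond order of 0.39. At the transition state, H7-C7 and N1-H7 are about equally far along. The H3 transfer has H3-O3 with a bond order of 0.39 at the transition state beside N8-H3 with a bond order of 0.51. H3-O3 and N8-H3 are about equally far along at the transition state. Between the heavy atoms the saddle point has C7-O3 with a bond order of 1.24 at the transition state and N1-N8 with a bond order of 1.42. On average the four forming and breaking bonds stand at 47% of their change in bond order, and the calculation assigns a synchronicity of 0.96 at the transition state. The blind forecast that the transition state would be central holds: the saddle point is central.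

Now the two partners. On the frontier orbitals, the gap from the HOMO of partner B to the LUMO of partner A at B3LYP-D3(BJ)/def2-SVP, 6.6 eV, is larger than the gap from the HOMO of partner A to the LUMO of partner B at B3LYP-D3(BJ)/def2-SVP, 5.7 eV. Partner A has given up 0.10 e of charge at the transition state, and partner B has taken up 0.10 e of charge at the transition state.

Energies last. Energies are given in electronic energy at ωB97M-V/def2-TZVP//B3LYP-D3(BJ)/def2-SVP in the gas phase, unless something else is named, and a barrier is counted from the complex of the two partners. The electronic distortion energy of partner A at B3LYP-D3(BJ)/def2-SVP in the gas phase, 47.2 kcal/mol, is larger than that of partner B, 7.4 kcal/mol. Next comes an electronic interaction energy of -36.2 kcal/mol between the two distorted partners at the transition state at B3LYP-D3(BJ)/def2-SVP in the gas phase. For the step as a whole the calculation has a -9.5 kcal/mol reaction energy in electronic energy between the minima at the two ends of the path at ωB97M-V/def2-TZVP//B3LYP-D3(BJ)/def2-SVP in the gas phase. One figure for the climb is a barrier of 18.5 kcal/mol in electronic energy above the separated molecules at B3LYP-D3(BJ)/def2-SVP in the gas phase. The main figure for this step is a barrier of 37.9 kcal/mol in electronic energy above the complex of the two partners at ωB97M-V/def2-TZVP//B3LYP-D3(BJ)/def2-SVP in the gas phase. The blind forecast of 27.0 kcal/mol for the barrier in electronic energy above the complex of the two partners at ωB97M-V/def2-TZVP//B3LYP-D3(BJ)/def2-SVP in the gas phase lies 10.9 kcal/mol under the calculated value.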